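`C[C:8](=[O:2])[N:6](C)[Si:1](C)(C)C`

Nitrogen N6 carries a methyl group and the trimethylsilyl group on Si1, and it is joined to the carbonyl carbon C8, which bears a methyl group and the oxygen O2. The reaction as drawn is `C[C:8](=[O:2])[N:6](C)[Si:1](C)(C)C>>C/[C:8]([O:2][Si:1](C)(C)C)=[N:6]\C`. As drawn, from left to right, this step is a 1,3-shift of a silyl group from nitrogen to oxygen. Si1-N6 breaks and Si1-O2 forms; N6-C8 rises to a double bond and C8-O2 drops to a single bond.

The forecaster pictured Si1 bound to N6 and O2 at once in a five-coordinate arrangement. The forecaster judged this tight arrangement to be the main cost of the climb. The conjugation of the amide should be partly disrupted on the way, and the conjugation of the new double bond should partly compensate. For the end of the step, the forecaster thought the stronger silicon-oxygen bond would favour the product. Against this, the nitrogen lone pair on the carbonyl should stabilise the reactant more than the oxygen lone pair would stabilise the product. The two effects should roughly cancel, and the product should lie just below the reactant.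

For the energies, energies are given in electronic energy at ωB97M-V/def2-TZVP//B3LYP-D3(BJ)/def2-SVP in the gas phase, unless something else is named, and a barrier is counted from the reactant at its lowest located minimum. The calculation gives a barrier in electronic energy above the reactant at its lowest located minimum at ωB97M-V/def2-TZVP//B3LYP-D3(BJ)/def2-SVP in the gas phase that comes to 15.7 kcal/mol. The blind forecast of 26.0 kcal/mol for the barrier in electronic energy above the reactant at its lowest located minimum at ωB97M-V/def2-TZVP//B3LYP-D3(BJ)/def2-SVP in the gas phase came out 10.3 kcal/mol too high.

Zero-point energy enters next, with a barrier in electronic energy with zero-point energy above the reactant at its lowest located minimum at ωB97M-V/def2-TZVP//B3LYP-D3(BJ)/def2-SVP in the gas phase that comes to 14.9 kcal/mol. The enthalpy of activation is the difference in enthalpy between the saddle point and the reactant, which adds thermal terms to the electronic and zero-point energy. For this quantity the step has a barrier in enthalpy above the reactant at its lowest located minimum at ωB97M-V/def2-TZVP//B3LYP-D3(BJ)/def2-SVP in the gas phase that comes to 14.7 kcal/mol. Free energy then brings a barrier in free energy (harmonic, 1 atm) above the reactant at its lowest located minimum at ωB97M-V/def2-TZVP//B3LYP-D3(BJ)/def2-SVP in the gas phase that comes to 14.9 kcal/mol. Going from electronic energy to free energy (harmonic, 1 atm) at B3LYP-D3(BJ)/def2-SVP in the gas phase moves the barrier, counted from the reactant at its lowest located minimum, by 0.8 kcal/mol, which counts as about the same. The treatment of the low modes gives a barrier in free energy (low modes after Grimme, 1 atm) above the reactant at its lowest located minimum at ωB97M-V/def2-TZVP//B3LYP-D3(BJ)/def2-SVP in the gas phase that comes to 15.0 kcal/mol. The change of standard state appears in a barrier in free energy (harmonic, 1 M) above the reactant at its lowest located minimum at ωB97M-V/def2-TZVP//B3LYP-D3(BJ)/def2-SVP in the gas phase that comes to 14.9 kcal/mol, and with both changes the step has a barrier in free energy (low modes after Grimme, 1 M) above the reactant at its lowest located minimum at ωB97M-V/def2-TZVP//B3LYP-D3(BJ)/def2-SVP in the gas phase that comes to 15.0 kcal/mol.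

The minimum at the reactant end of the path offers a starting point of its own, with a barrier in electronic energy above the minimum at the reactant end of the path at ωB97M-V/def2-TZVP//B3LYP-D3(BJ)/def2-SVP in the gas phase that comes to 15.7 kcal/mol.

The step comes out with a reaction energy of 2.6 kcal/mol in electronic energy between the minima at the two ends of the path at ωB97M-V/def2-TZVP//B3LYP-D3(BJ)/def2-SVP in the gas phase. The calculation also finds a reaction energy of 2.6 kcal/mol in electronic energy between the separate, relaxed molecules of the two sides at ωB97M-V/def2-TZVP//B3LYP-D3(BJ)/def2-SVP in the gas phase. It further has a reaction energy of 4.0 kcal/mol in electronic energy between the minima at the two ends of the path at B3LYP-D3(BJ)/def2-SVP in the gas phase. The blind forecast of -1.0 kcal/mol for the reaction energy in electronic energy between the separate, relaxed molecules of the two sides at ωB97M-V/def2-TZVP//B3LYP-D3(BJ)/def2-SVP in the gas phase came out 3.6 kcal/mol too low.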